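In `C/[N+:6]([O-:4])=[CH:3]/C1CC1`, N6 bears a methyl group and O4, and it is joined to C3 by a double bond; N6 carries a formal positive charge and O4 a formal negative one. C3 bears one hydrogen and a cyclopropyl group. In `O=C1OC[CH:9]=[CH:7]1`, a double bond joins C7 and C9. C7 stands next to the carbonyl carbon of the ester group, and C9 stands next to the methylene group, which is bonded to the ring oxygen. The ring of this partner has five members. The reaction as drawn is `C/[N+:6]([O-:4])=[CH:3]/C1CC1.O=C1OC[CH:9]=[CH:7]1>>C[N:6]1[O:4][C@@H:7]2C(=O)OC[C@@H:9]2[C@@H:3]1C1CC1`. As drawn, from left to right, this step is a 1,3-dipolar cycloaddition of a nitrone to an alkene. Read from left to right, two bonds form, C3-C9 and O4-C7. C3-N6 drops to a single bond, and C9-C7 drops to a single bond. C3 thus joins the carbon that bears the methylene group, and O4 joins the carbon next to the carbonyl group. N6 keeps its methyl group, C3 keeps its cyclopropyl group, and N6 and O4 stay bonded to each other. So a new ring closes through N6, O4, C7, C9 and C3, and it shares C9-C7 with the ring of the second partner. The transition state on this path is exo. The path runs in one stage.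

Unless something else is named, barriers are counted from the complex of the two partners and given in electronic energy, in the gas phase, at B3LYP-D3(BJ)/def2-SVP. The charges are IAO charges and the bond orders are of Wiberg's kind, in the IAO basis. Where do C3, C9, O4 and C7 stand near the start of the stretch in which the bonds change? In the calculation, at 2% of the stretch of the path in which the bonds change, the electronic energy at B3LYP-D3(BJ)/def2-SVP in the gas phase is 8.3 kcal/mol above the complex of the two partners, with C3-C9 at 2.76 Å (bond order 0.06), O4-C7 at 2.53 Å (0.06). Where does the transition state for forming C3-C9 and O4-C7 lie? The transition state lies at 53% of the stretch of the path in which the bonds change. How high does the transition state for forming C3-C9 and O4-C7 stand? The calculation gives a barrier of 19.9 kcal/mol in electronic energy above the complex of the two partners at B3LYP-D3(BJ)/def2-SVP in the gas phase, beside a barrier of 23.2 kcal/mol in electronic energy above the complex of the two partners at ωB97M-V/def2-TZVP//B3LYP-D3(BJ)/def2-SVP in the gas phase. Is the transition state early, central or late, going by C3-C9 and O4-C7? Early or late is judged here by the bond orders: on average the two forming bonds have come 42% of their way at the transition state (early under 40%, late over 60%), which makes it central; the place on the way, in per cent of the stretch, is a second measure. Then the bonds to look at are again C3-C9 and O4-C7. Along the computed path, at 75% of the stretch of the path in which the bonds change, the electronic energy at B3LYP-D3(BJ)/def2-SVP in the gas phase is 12.4 kcal/mol above the complex of the two partners, with C3-C9 at 1.82 Å (bond order 0.77), O4-C7 at 1.88 Å (0.62). The path goes on beyond the point at 75% of that stretch: the energy there is still 22.9 kcal/mol above the minimum at the product end of the path. The step as a whole has a reaction energy that comes to -10.5 kcal/mol in electronic energy between the minima at the two ends of the path at B3LYP-D3(BJ)/def2-SVP in the gas phase.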